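Which bonds have to be made and broken in the step `C[C:9](C(=[OH+])[C:5](Cl)=[CH2:4])=[CH2:7]>>C[C+:9]1C(O)=[C:5](Cl)[CH2:4][CH2:7]1`, and how does its barrier stand among the steps of its class?

The step drawn here, read from left to right, is a Nazarov cyclisation.

One bond has to be made: C7-C4 forms between the two methylene ends of the cation. No bond is broken as drawn. Four bonds change their order: C7-C9 drops to a single bond, C5-C4 drops to a single bond, the carbon-oxygen bond drops to a single bond, and the bond between the central carbon and C5 rises to a double bond.

The reactant is a protonated divinyl ketone, a single cation that reacts with no partner. Its chain of five carbons runs C7, C9, the central carbon that carries no label, C5, C4. The positive charge is drawn on the oxygen, which bears one hydrogen and a double bond to the central carbon. Each arm of the chain carries one substituent, and it stands on the inner carbon of that arm. C9 bears a methyl group beside its double bond to C7. C5 bears a chlorine atom beside its double bond to C4. C7 and C4 each bear two hydrogens and no other group.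

The new C7-C4 bond closes a five-membered ring made of C7, C4, C5, the central carbon and C9. C7 and C4 are now ring methylene carbons. The central carbon bears a neutral hydroxyl group and a double bond to C5, which still holds its chlorine atom. C9 holds its methyl group and bears the formal positive charge. Reactant and product are isomers, each with one positive charge.

Geometries from B3LYP-D3(BJ)/def2-SVP; on them electronic energies in the gas phase, barriers from the reactant at its lowest located minimum. -0.6 kcal/mol: by so much this step's barrier moves from B3LYP/def2-SVP, 13.3 kcal/mol, to B3LYP-D3(BJ)/def2-SVP, 12.7 kcal/mol. That move has a median of -1.5 kcal/mol in its class (130 steps computed alike) and runs from -2.3 kcal/mol to -0.6 kcal/mol in eight of ten: this step lies at the upper edge of that span. For a next step of this class computed alike: add the class's median to the barrier at B3LYP/def2-SVP and allow for 0.9 kcal/mol: in eight of ten or more of these steps the sum lay that near the barrier at B3LYP-D3(BJ)/def2-SVP. On this step itself 13.3 kcal/mol with the median added gives 11.8 kcal/mol, 0.9 kcal/mol from the 12.7 kcal/mol at B3LYP-D3(BJ)/def2-SVP: within that allowance; taken as it is, the barrier at B3LYP/def2-SVP misses that at B3LYP-D3(BJ)/def2-SVP by 0.6 kcal/mol; this step is itself among the 130 steps counted.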